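This case opens at the reactant end of the path, with one intact molecule, `COC(=O)c1ccc(-c2ccc(-c3nsc(=O)o3)o2)cc1`, and it closes with two separate species. The reaction as drawn is `COC(=O)c1ccc(-c2ccc(-[c:3]3[n:4][s:7][c:6](=O)[o:5]3)o2)cc1>>COC(=O)c1ccc(-c2ccc([C:3]#[N+:4][S-:7])o2)cc1.O=[C:6]=[O:5]`. The step drawn here, read from left to right, is a loss of carbon dioxide from a 1,3,4-oxathiazol-2-one to a nitrile sulfide.

The reactant carries three rings in a row. A benzene ring bears the methyl ester group at one end and a furan ring at the opposite position. That furan ring is joined through its two carbons next to the ring oxygen, one to the benzene ring and the other to C3. The third ring is five-membered and holds two carbons, one nitrogen, one sulfur and one oxygen. Going round it, C3 is bonded to N4, N4 to S7, S7 to C6, C6 to O5 and O5 back to C3, and C6 also bears a carbonyl oxygen that has no label.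

On the right of the arrow that ring is gone. C3-O5 and S7-C6 break. C3, N4 and S7 stay with the furan ring; C6 and O5 leave it. C3 and N4 are drawn with a triple bond, N4 bears a positive formal charge and S7 a negative one. C6 and O5 stand in carbon dioxide along with the carbonyl oxygen. The furan ring, the benzene ring and the ester group are drawn alike on both sides.

For the bonds, the bond orders are of Wiberg's kind, in the IAO basis. For the energies, barriers are counted from the minimum at the reactant end of the path; unless something else is named they are given in electronic energy, in the gas phase, at B3LYP-D3(BJ)/def2-SVP.

The bonds to look at are C3-O5 and S7-C6, with O5 and C6 the two atoms bound for carbon dioxide. 1% into the stretch of the path in which the bonds change, the electronic energy at B3LYP-D3(BJ)/def2-SVP in the gas phase stands at 6.0 kcal/mol above the minimum at the reactant end of the path; C3-O5 is 1.44 Å long (bond order 0.97), S7-C6 is 1.85 Å long (0.97).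

Where does the transition state lie? The transition state comes at 50% of the stretch of the path in which the bonds change, and judged by how far the bond changes have come, the transition state is late.

How high does the energy stand at that point? The climb comes out as a barrier of 35.2 kcal/mol in electronic energy above the minimum at the reactant end of the path at B3LYP-D3(BJ)/def2-SVP in the gas phase. Beside it stands a barrier of 43.6 kcal/mol in electronic energy above the minimum at the reactant end of the path at ωB97M-V/def2-TZVP//B3LYP-D3(BJ)/def2-SVP in the gas phase. The path has a single stage.

On the far side of the transition state, the bonds to look at are again C3-O5 and S7-C6. 77% into the stretch of the path in which the bonds change, the electronic energy at B3LYP-D3(BJ)/def2-SVP in the gas phase stands at 28.3 kcal/mol above the minimum at the reactant end of the path; C3-O5 is 2.29 Å long (bond order 0.07), S7-C6 is 2.48 Å long (0.23). At 77% of that stretch the path is not yet at its end: the energy there lies 20.6 kcal/mol above the minimum at the product end of the path. The step carries a reaction energy in electronic energy between the minima at the two ends of the path at B3LYP-D3(BJ)/def2-SVP in the gas phase that comes to 7.7 kcal/mol. B3LYP-D3(BJ)/def2-SVP puts this step's reaction energy too low: on the same geometries ωB97M-V/def2-TZVP gives +17.9 kcal/mol.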